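Two bonds have to be made in `C/[CH:4]=[CH:9]/CCC/[CH:2]=[CH:6]/[C:8](C(F)(F)F)=[CH2:3]>>C[C@H:4]1[CH2:3][C:8](C(F)(F)F)=[CH:6][C@@H:2]2CCC[C@@H:9]21`: C3-C4 and C2-C9. No bond breaks outright. C3-C8, C6-C2 and C4-C9 each drop to a single bond, and C8-C6 rises to a double bond. Three double bonds go in and one comes out, which is the bookkeeping of an intramolecular Diels-Alder reaction.

Walk along the chain as drawn. C3 is the methylene end. C8, its neighbour, carries the trifluoromethyl group. C6 and C2 each carry one hydrogen, and the four carbons C3, C8, C6 and C2 make up the diene. From C2 a tether of three methylene groups runs to C9. C9 is double-bonded to C4, and C4 carries the methyl group; that pair is the alkene. Diene and alkene belong to one molecule, so no second partner has to be brought in.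

Now close the bonds. Joining C2 to C9 makes a five-membered ring: C2, the three methylene carbons and C9. Joining C3 to C4 makes a six-membered ring: C2, C6, C8, C3, C4 and C9. The two rings share C2-C9. The one double bond left lies in the six-membered ring, between C8 and C6, with the trifluoromethyl group on C8. C4, C2 and C9 are stereocentres in the product as drawn, each with one hydrogen. An open chain goes in and a fused pair of rings comes out, in a single step. How high is the barrier for this closure, and how much does that number shift from one setting to the next?

Energies are electronic, at B3LYP-D3(BJ)/def2-SVP; the barrier is counted from the minimum at the reactant end of the path; each number in a solvent rests on single points at the gas-phase geometries and is set against the gas phase; 0.5 kcal/mol or less counts as about the same. For this closure the calculation finds a barrier of 21.0 kcal/mol in the gas phase. C4 keeps its methyl group and C8 keeps its trifluoromethyl group from one end of the path to the other. With the conductor-like model, acetonitrile lowers the barrier by 0.4 kcal/mol; toluene lowers it by 0.2 kcal/mol: both count as about the same as in the gas phase. With SMD, acetonitrile lowers the barrier by 0.5 kcal/mol; toluene lowers it by 0.3 kcal/mol: both count as about the same as in the gas phase. Which of the two continuum models is used, the conductor-like one or SMD, moves the barrier by no more than 0.5 kcal/mol for either solvent. The charges are IAO charges. The labelled atoms are the six carbons C2, C3, C4, C6, C8 and C9, the four of the diene and the two of the alkene, and at them C3-C4 and C2-C9 form, C3-C8, C6-C2 and C4-C9 drop to single bonds, and C8-C6 rises to a double bond. Signs aside, the labelled atoms bear about as much charge at the transition state as at the reactant end of the path. Of every 100 steps computed alike whose labelled atoms bear about as much charge, signs aside, at the transition state, acetonitrile in the conductor-like model lowers the barrier in 47, leaves it about the same in 35 and raises it in 18: this step is one of the 35 with about the same barrier; in SMD acetonitrile leaves this step's barrier about the same.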